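`C=C(C)[N:2](N)[O:5][CH3:7]`

Note to self, start at the reacting atoms as drawn: N2 carries an amino group, an isopropenyl group and O5, and O5 carries the methyl carbon C7: `C=C(C)[N:2](N)[O:5][CH3:7]>>C=C(C)[N+:2](N)([O-:5])[CH3:7]`. This step is classed by the bonds that change in it: a carbon-nitrogen bond forms and a carbon-oxygen bond breaks; the other members are steps that start from one molecule, taken from two public data sets and computed anew, that share this pattern. Of a structure only the changing bonds, and which of them have an atom in common, decide on membership; 10 non-hydrogen atoms is the largest member's size. The reactant is a neutral open-chain molecule, a hydrazine in which N2 bears the methoxy oxygen O5 and the isopropenyl group, and the second nitrogen is a plain amino group. The carbon attached to N2 is the inner alkene carbon; it also holds a methyl group and is double-bonded to a terminal methylene. N2 has three neighbours and no formal charge. O5 has two neighbours, N2 and C7, and no formal charge either. C7 has three hydrogens, and O5 is its one non-hydrogen neighbour. Both changing bonds are at C7: C7-O5 breaks and C7-N2 forms, in the same step. O5 and N2 are directly bonded, so C7 exchanges one partner for the atom next to it. The product, an isomer of the reactant, is an amine oxide: the new C7-N2 bond gives N2 four neighbours and a formal positive charge, and O5, now terminal, bears a formal negative charge. One level throughout, B3LYP-D3(BJ)/def2-SVP, gas phase, geometries and harmonic frequencies included; in this class one molecule passes through the saddle point; each barrier is taken from the minimum at the reactant end of the path. Zero-point energy is what a molecule's vibrations keep at absolute zero; a barrier takes in its change from starting point to saddle point. This step has an electronic barrier of 73.2 kcal/mol; with zero-point energy it stands at 71.4 kcal/mol: a correction of -1.8 kcal/mol. In the 111 steps counted for this class the median correction is -1.9 kcal/mol, four in five from -2.2 kcal/mol to -1.4 kcal/mol; this step's correction lies inside that range. The rule to carry over: electronic barrier less 1.9 kcal/mol gives the barrier with zero-point energy, within 0.5 kcal/mol for at least four in five counted steps. On this step the rule predicts 71.3 kcal/mol, the calculation finds 71.4 kcal/mol, 0.1 kcal/mol away, inside the margin.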